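The frontier orbital energies of the two molecules open the analysis of this step, and partner A is `C[C:3](C#N)=[N+:5]=[N-:7]`, which bears C3, N5 and N7, and partner B is `COC(=O)[C:8]#[N:1]`, which bears N1 and C8. Partner A has the HOMO of partner A at -6.7 eV at B3LYP-D3(BJ)/def2-SVP and the LUMO of partner A at -2.4 eV at B3LYP-D3(BJ)/def2-SVP. Partner B has the HOMO of partner B at -8.9 eV at B3LYP-D3(BJ)/def2-SVP and the LUMO of partner B at -2.1 eV at B3LYP-D3(BJ)/def2-SVP. Which pairing of occupied and empty orbitals lies closer? Across the two pairings, the gap from the HOMO of partner B to the LUMO of partner A at B3LYP-D3(BJ)/def2-SVP, 6.5 eV, is larger than the gap from the HOMO of partner A to the LUMO of partner B at B3LYP-D3(BJ)/def2-SVP, 4.6 eV.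

The step as drawn is `C[C:3](C#N)=[N+:5]=[N-:7].COC(=O)[C:8]#[N:1]>>COC(=O)[C:8]1=[N:1][N:7]=[N:5][C@@:3]1(C)C#N`. The step drawn here, read from left to right, is a 1,3-dipolar cycloaddition of a diazo compound to a nitrile.

Two bonds form, C3-C8 and N7-N1, and they close a five-membered ring of C3, N5, N7, N1 and C8. C3 carries a methyl group and a cyano group, and C8 carries the ester group. C3-N5 is drawn double in partner A and single in the product, and C8-N1 is drawn triple in partner B and double in the product. Several questions are open. How far have the two new bonds come at the saddle point, and which has come further? Does charge pass between the partners, and in which direction? How high is the climb, and where does the step end?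

Charges are IAO charges and bond orders are Wiberg bond orders in the IAO basis, at B3LYP-D3(BJ)/def2-SVP. The optimised saddle point has lengths of 2.00 Å for C3-C8 and 2.25 Å for N7-N1 at the transition state. The same two bonds reach a C3-C8 distance of 1.51 Å at the product end of the path and an N7-N1 distance of 1.47 Å. At the saddle point, the new bonds carry a C3-C8 bond order of 0.43 at the transition state and an N7-N1 bond order of 0.29. In terms of progress, C3-C8 has covered 45% of the way to its product bond order, and N7-N1 has covered 28% of the way to its product bond order. C3-C8 is further along than N7-N1 at the transition state. On average the two forming bonds stand at 36% of their change in bond order at the transition state, and the saddle point is early. Inside the two partners stand a C3-N5 bond order of 1.10 at the transition state, a C8-N1 bond order of 2.45 and an N5-N7 bond order of 2.39. On the question of charge, partner A has given up 0.19 e of charge at the transition state, and partner B has taken up 0.19 e of charge at the transition state. Along the whole route, the path has a single stage.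

The energies remain. Here, energies are given in free energy (low modes after Grimme, 1 atm) at ωB97M-V/def2-TZVP//B3LYP-D3(BJ)/def2-SVP in the gas phase, unless something else is named, and a barrier is counted from the separated molecules. The calculation gives a 31.5 kcal/mol barrier in free energy (low modes after Grimme, 1 atm) above the separated molecules at ωB97M-V/def2-TZVP//B3LYP-D3(BJ)/def2-SVP in the gas phase. The computed end of the step is a reaction energy in free energy (low modes after Grimme, 1 atm) between the separate, relaxed molecules of the two sides at ωB97M-V/def2-TZVP//B3LYP-D3(BJ)/def2-SVP in the gas phase that comes to 4.1 kcal/mol.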